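You start from the same two molecules on both paths, `C=[N+](C)[N-]C(=O)CC` and `C#CC`, and the paths differ in one thing: which end of the triple bond goes to which end of the other molecule. Let us put labels on the atoms. In `CCC(=O)[N-:8][N+:4](C)=[CH2:9]`, N8 has a negative formal charge and a carbonyl group on it. It is bonded to N4, which has a positive formal charge and a methyl group and is double-bonded to the methylene carbon C9. In `C[C:2]#[CH:1]`, the triple bond joins C1, which carries a hydrogen, to C2, which carries a methyl group.

What do the products have in common? Each holds a five-membered ring with two neighbouring nitrogens in it. The substituted carbon at carbon path runs `CCC(=O)[N-:8][N+:4](C)=[CH2:9].C[C:2]#[CH:1]>>CCC(=O)[N:8]1[N:4](C)[CH2:9][C:2](C)=[CH:1]1`. C9-C2 forms and N8-C1 forms, giving `CCC(=O)N1C=C(C)CN1C`. The substituted carbon at nitrogen path runs `CCC(=O)[N-:8][N+:4](C)=[CH2:9].C[C:2]#[CH:1]>>CCC(=O)[N:8]1[N:4](C)[CH2:9][CH:1]=[C:2]1C`. Here C9-C1 forms and N8-C2 forms, giving `CCC(=O)[N:8]1[C:2](C)=[CH:1][CH2:9][N:4]1C`. The carbon with the methyl group is bonded to C9 in the one product and to N8 in the other. On both paths C9-N4 drops to a single bond, and the triple bond between C1 and C2 becomes a double bond.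

What is open? How long are the two new bonds at each transition state? How high is each barrier? What charges do the atoms carry at each transition state, and does any of them go with the barrier?

The bond orders are of Wiberg's kind, in the IAO basis and the charges are IAO charges, at B3LYP-D3(BJ)/def2-SVP. Take the path that joins C9 to C2. Its saddle point shows C9-C2 at 2.25 Å and N8-C1 at 2.28 Å at the transition state of the substituted carbon at carbon path. On the other path C9 meets C1, and the optimised structure has C9-C1 at 2.15 Å and N8-C2 at 2.46 Å at the transition state of the substituted carbon at nitrogen path. Where do these structures stand along their paths? The transition state is early in both paths.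

How high is each barrier? Here the level is ωB97M-V/def2-TZVP//B3LYP-D3(BJ)/def2-SVP in the gas phase, energies are told in electronic energy and a barrier is measured from the separated molecules, save where something else is named. Set side by side, from the substituted carbon at carbon path to the substituted carbon at nitrogen path the barrier in electronic energy above the separated molecules at ωB97M-V/def2-TZVP//B3LYP-D3(BJ)/def2-SVP in the gas phase goes down by 1.4 kcal/mol, from 15.1 kcal/mol to 13.7 kcal/mol. What verdict do those two barriers give? The substituted carbon at nitrogen path is favoured over the substituted carbon at carbon path, of the paths computed. A second pair of barriers comes with the geometries: the barrier in electronic energy above the separated molecules at B3LYP-D3(BJ)/def2-SVP in the gas phase on the substituted carbon at carbon path, 10.4 kcal/mol, is higher than that on the substituted carbon at nitrogen path, 8.6 kcal/mol. Now the products. The reaction energy in electronic energy between the separate, relaxed molecules of the two sides at ωB97M-V/def2-TZVP//B3LYP-D3(BJ)/def2-SVP in the gas phase on the substituted carbon at carbon path, -59.6 kcal/mol, is higher than that on the substituted carbon at nitrogen path, -63.0 kcal/mol.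

Back to the transition states: what charges do the carbons of the former triple bond carry? Where C9 meets C2, the calculation finds C2 with a charge of -0.07 e at the transition state of the substituted carbon at carbon path and C1 with a charge of -0.18 e. Where C9 meets C1, the structure has C1 with a charge of -0.27 e at the transition state of the substituted carbon at nitrogen path and C2 with a charge of 0.03 e. The methylene carbon shows C9 with a charge of -0.15 e at the transition state of the substituted carbon at carbon path on the one path and C9 with a charge of -0.13 e at the transition state of the substituted carbon at nitrogen path on the other. And N8, which bonds to C1 on one path and to C2 on the other? The charge on N8 at the transition state of the substituted carbon at carbon path, -0.31 e, is more positive than that at the transition state of the substituted carbon at nitrogen path, -0.35 e. Does the charge on N8 at the transition state go along with the barrier here?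

In this pair the lower barrier in electronic energy above the separated molecules at ωB97M-V/def2-TZVP//B3LYP-D3(BJ)/def2-SVP in the gas phase goes with the more negative charge on N8 at the transition state.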